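Reading the groups off the labelled reaction, `C[C@@:2]12[C@@H](C(F)(F)F)[C@H](C#N)[C@@H:6]([N:1]=[N:8]1)[N:4]=[N:7]2>>C[C:2]1=[N:8][N:1]=[CH:6][C@@H](C#N)[C@@H]1C(F)(F)F.[N:4]#[N:7]`: the two carbons that lose nitrogen are the bridgeheads, C2 and C6. C2 carries a methyl group and C6 carries a hydrogen. The ring carbon next to C2 bears the trifluoromethyl group, and the ring carbon next to C6 bears the cyano group. Three bridges link C2 and C6: those two substituted carbons, the pair N1 and N8, and the pair N4 and N7, each nitrogen pair joined by a double bond. C2 is bonded to N7 and N8, and C6 is bonded to N1 and N4.

Going from left to right, C2-N7 breaks and N4-C6 breaks, and N4 and N7 leave as a dinitrogen molecule. A six-membered ring stays behind, made of C2, N8, N1, C6 and the two substituted carbons. C2-N8 rises to a double bond, C6-N1 rises to a double bond, N4-N7 rises to a triple bond, and N1-N8 drops to a single bond.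

The step drawn here, read from left to right, is a retro-Diels-Alder loss of dinitrogen from the bridged adduct of an azine and an alkene or allene.

Open points for these notes: how high is the saddle point above the reactant, how much energy separates the two sides, and how far do those two numbers differ from level to level? The saddle point and the minima on both sides were optimised at B3LYP-D3(BJ)/def2-SVP, and each other level below is a single point on those structures.

The setting, unless another is named: electronic energy, B3LYP-D3(BJ)/def2-SVP, the gas phase, with a barrier measured from the reactant at its lowest located minimum.

Starting with the geometry's own level, the step has a barrier that comes to 8.5 kcal/mol in electronic energy above the reactant at its lowest located minimum at B3LYP-D3(BJ)/def2-SVP in the gas phase. Across the whole step the calculation arrives at a reaction energy of -34.7 kcal/mol in electronic energy between the separate, relaxed molecules of the two sides at B3LYP-D3(BJ)/def2-SVP in the gas phase.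

Next stop is B3LYP/def2-SVP, which shares its basis set with the geometry's level, and the saddle point here comes with a barrier that comes to 8.2 kcal/mol in electronic energy above the reactant at its lowest located minimum at B3LYP/def2-SVP//B3LYP-D3(BJ)/def2-SVP in the gas phase. For the two sides there is a reaction energy of -40.1 kcal/mol in electronic energy between the separate, relaxed molecules of the two sides at B3LYP/def2-SVP//B3LYP-D3(BJ)/def2-SVP in the gas phase. With B3LYP-D3(BJ)/def2-SVP as the reference, B3LYP/def2-SVP//B3LYP-D3(BJ)/def2-SVP moves the barrier, counted from the reactant at its lowest located minimum, by no more than 0.3 kcal/mol, in electronic energy in the gas phase: the two values count as about the same.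

Now one basis set for another, with B3LYP-D3(BJ)/6-31G(d), which yields a barrier that comes to 8.6 kcal/mol in electronic energy above the reactant at its lowest located minimum at B3LYP-D3(BJ)/6-31G(d)//B3LYP-D3(BJ)/def2-SVP in the gas phase. The two sides then stand at a reaction energy of -32.5 kcal/mol in electronic energy between the separate, relaxed molecules of the two sides at B3LYP-D3(BJ)/6-31G(d)//B3LYP-D3(BJ)/def2-SVP in the gas phase. With B3LYP-D3(BJ)/def2-SVP as the reference, B3LYP-D3(BJ)/6-31G(d)//B3LYP-D3(BJ)/def2-SVP moves the barrier, counted from the reactant at its lowest located minimum, by no more than 0.1 kcal/mol, in electronic energy in the gas phase: the two values count as about the same.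

Two levels remain, and they share a basis set. Taking ωB97M-V/def2-TZVP, the step shows a barrier that comes to 11.4 kcal/mol in electronic energy above the reactant at its lowest located minimum at ωB97M-V/def2-TZVP//B3LYP-D3(BJ)/def2-SVP in the gas phase. Its two sides are separated by a reaction energy of -37.2 kcal/mol in electronic energy between the separate, relaxed molecules of the two sides at ωB97M-V/def2-TZVP//B3LYP-D3(BJ)/def2-SVP in the gas phase. With B3LYP-D3(BJ)/def2-SVP as the reference, ωB97M-V/def2-TZVP//B3LYP-D3(BJ)/def2-SVP gives a barrier, counted from the reactant at its lowest located minimum, that is 2.9 kcal/mol higher, in electronic energy in the gas phase.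

Last comes ωB97X-D/def2-TZVP, where the saddle point has a barrier that comes to 11.5 kcal/mol in electronic energy above the reactant at its lowest located minimum at ωB97X-D/def2-TZVP//B3LYP-D3(BJ)/def2-SVP in the gas phase. For the whole step the entry is a reaction energy of -38.2 kcal/mol in electronic energy between the separate, relaxed molecules of the two sides at ωB97X-D/def2-TZVP//B3LYP-D3(BJ)/def2-SVP in the gas phase. With B3LYP-D3(BJ)/def2-SVP as the reference, ωB97X-D/def2-TZVP//B3LYP-D3(BJ)/def2-SVP gives a barrier, counted from the reactant at its lowest located minimum, that is 3.0 kcal/mol higher, in electronic energy in the gas phase.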